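`c1coc([C:7](=[O:9])/[CH:5]=[CH:1]\[O:2][SiH3:4])c1`

Let us start with what sits where on the board. C7 carries the furan ring and the carbonyl oxygen O9. Next to it stands C5, which bears one hydrogen, and then C1, which bears one hydrogen as well as the oxygen O2. Si4 sits on O2 and carries three hydrogens. So the chain runs O9, C7, C5, C1, O2, with the silyl group at the O2 end. Written out, the step is `c1coc([C:7](=[O:9])/[CH:5]=[CH:1]\[O:2][SiH3:4])c1>>c1coc(/[C:7]([O:9][SiH3:4])=[CH:5]/[CH:1]=[O:2])c1`.

As drawn, from left to right, this step is a 1,5-shift of a silyl group between the two oxygens of a silyl enol ether of a 1,3-dicarbonyl compound.

Reading the two sides against each other, O9-Si4 forms and O2-Si4 breaks. Along the chain, C1-O2 rises to a double bond and C7-C5 rises to a double bond, while O9-C7 drops to a single bond and C5-C1 drops to a single bond. The furan ring stays on C7 on both sides.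

What should we anticipate from these structures alone? The forecaster reasoned that silicon could expand its coordination and that a single cyclic transition state would bridge it between the two oxygens. That route would run in one stage, with no charge-separated intermediate. The forecaster argued that five-coordinate silicon and the cis arrangement would hold the barrier down. It reasoned that the two oxygens were electronically similar, so the transition state should sit near the middle of the path. The forecaster expected bond breaking and bond forming to be synchronous.

Now to the calculation, and our conventions come first. Before any energy goes on the board, energies are given in electronic energy at B3LYP-D3(BJ)/def2-SVP in the gas phase, unless something else is named, and a barrier is counted from the minimum at the reactant end of the path. For the bonds, by bond order is meant the Wiberg bond order in the IAO basis, by charge the IAO charge.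

Let us follow Si4 between O9 and O2: at 25% of the stretch of the path in which the bonds change the electronic energy at B3LYP-D3(BJ)/def2-SVP in the gas phase is 1.5 kcal/mol above the minimum at the reactant end of the path, with O9-Si4 at 2.13 Å (bond order 0.26), O2-Si4 at 1.77 Å (0.64).

Where does the transition state lie? The transition state lies at 56% of the stretch of the path in which the bonds change. The blind forecast that the transition state would be central holds: judged by how far the bond changes have come at the transition state, 50% on average (under 40% early, over 60% late), the transition state is central; the per cent of the stretch says where it lies on the way, which is another measure.

For each bond at Si4 on its own: O9-Si4 is half changed at 48% of the stretch of the path in which the bonds change, and O2-Si4 is half changed at 64% of that stretch. The blind forecast that the two bonds would change together along the path has the numbers leaning against it: they put the forming O9-Si4 bond ahead, though not by enough on every measure for a firm call.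

How high is the saddle point? The climb comes out as a 4.6 kcal/mol barrier in electronic energy above the minimum at the reactant end of the path at ωB97M-V/def2-TZVP//B3LYP-D3(BJ)/def2-SVP in the gas phase. The path itself has a 4.9 kcal/mol barrier in electronic energy above the minimum at the reactant end of the path at B3LYP-D3(BJ)/def2-SVP in the gas phase. The blind forecast of 21.0 kcal/mol for the barrier in electronic energy above the minimum at the reactant end of the path at B3LYP-D3(BJ)/def2-SVP in the gas phase came out 16.1 kcal/mol too high.

As for the shape of the whole path, the blind forecast that the path would run in one stage holds: the path has a single stage.

Once more we look at O9-Si4 and O2-Si4: at 74% of the stretch of the path in which the bonds change the electronic energy at B3LYP-D3(BJ)/def2-SVP in the gas phase is 2.7 kcal/mol above the minimum at the reactant end of the path, with O9-Si4 at 1.81 Å (bond order 0.59), O2-Si4 at 2.02 Å (0.34). The point at 74% of that stretch is not the path's end: its energy stands 2.2 kcal/mol above the minimum at the product end of the path. The calculation finds a reaction energy in electronic energy between the minima at the two ends of the path at B3LYP-D3(BJ)/def2-SVP in the gas phase that comes to 0.5 kcal/mol.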